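`C1CC1/[CH:6]=[CH:8]/[CH:2]=[CH2:5].FC[CH:9]=[O:1]`

Start with what sits where. A cyclopropyl ring hangs on C6, one end of the diene chain C6, C8, C2, C5, while the other end, C5, is a bare methylene. The aldehyde carbon C9 carries a fluoromethyl group, and O1 is its carbonyl oxygen. As drawn: `C1CC1/[CH:6]=[CH:8]/[CH:2]=[CH2:5].FC[CH:9]=[O:1]>>FC[C@@H:9]1[C@@H:6](C2CC2)[CH:8]=[CH:2][CH2:5][O:1]1`.

As drawn, from left to right, this step is a hetero-Diels-Alder reaction of a diene with a heterodienophile.

C6-C9 and C5-O1 form, which closes a six-membered ring. C9-O1 drops to a single bond, C8-C2 rises to a double bond, and C6-C8 and C2-C5 drop to single bonds.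

From the structures, the cyclopropyl group should act as a mild donor and the fluoromethyl group should make C9 more electrophilic. The forecaster reasoned that an uncatalysed carbonyl partner would still be poor, so the barrier should stay above that of a comparable all-carbon case. The forecaster expected the energy of reaction to come from trading two pi bonds for two sigma bonds, one of them a strong carbon-oxygen bond. The loss of diene conjugation and of the carbonyl pi bond should count against that. The forecaster concluded that the step should be exothermic, though less so than all-carbon cases because the carbonyl pi bond would be strong.

Now for actual numbers. Here the level is ωB97M-V/def2-TZVP//B3LYP-D3(BJ)/def2-SVP in the gas phase, energies are told in electronic energy and a barrier is measured from the separated molecules, save where something else is named. This step's numbers are for its exo transition state, which lies above the endo one. The calculation gives a barrier of 27.1 kcal/mol at ωB97M-V/def2-TZVP//B3LYP-D3(BJ)/def2-SVP in the gas phase, in electronic energy, above the separated molecules. The blind forecast of 25.0 kcal/mol for the barrier in electronic energy above the separated molecules at ωB97M-V/def2-TZVP//B3LYP-D3(BJ)/def2-SVP in the gas phase was 2.1 kcal/mol too low.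

The partners also have a complex, a minimum of its own, and that offers a second zero. The second zero gives a barrier of 28.6 kcal/mol at ωB97M-V/def2-TZVP//B3LYP-D3(BJ)/def2-SVP in the gas phase, in electronic energy, above the complex of the two partners. How far apart do the two zeros lie? Counted from the complex of the two partners the barrier in electronic energy at B3LYP-D3(BJ)/def2-SVP in the gas phase is 3.0 kcal/mol higher than counted from the separated molecules. Keep basis-set superposition in mind: with a double-zeta basis, partners that sit close use each other's basis functions, so the complex and the saddle point both come out a few kcal/mol too low relative to the separated molecules.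

Next question: what does the method do to the number? Level after level on the same structures (the saddle point and the minima on both sides, from B3LYP-D3(BJ)/def2-SVP), the barrier in electronic energy above the separated molecules in the gas phase reads 20.4 kcal/mol at B3LYP-D3(BJ)/def2-SVP, 28.5 kcal/mol at B3LYP/6-31G(d), 26.6 kcal/mol at M06-2X/def2-TZVP, 24.3 kcal/mol at ωB97X-D/def2-SVP and 27.1 kcal/mol at ωB97M-V/def2-TZVP. Each shift against the geometry's own level deserves a line. With B3LYP-D3(BJ)/def2-SVP as the reference, B3LYP/6-31G(d)//B3LYP-D3(BJ)/def2-SVP gives a barrier, counted from the separated molecules, that is 8.1 kcal/mol higher, in electronic energy in the gas phase. Next, with B3LYP-D3(BJ)/def2-SVP as the reference, M06-2X/def2-TZVP//B3LYP-D3(BJ)/def2-SVP gives a barrier, counted from the separated molecules, that is 6.2 kcal/mol higher, in electronic energy in the gas phase. And finally, with B3LYP-D3(BJ)/def2-SVP as the reference, ωB97X-D/def2-SVP//B3LYP-D3(BJ)/def2-SVP gives a barrier, counted from the separated molecules, that is 3.9 kcal/mol higher, in electronic energy in the gas phase.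

Where does the step lead? The path closes with a reaction energy of -24.2 kcal/mol at ωB97M-V/def2-TZVP//B3LYP-D3(BJ)/def2-SVP in the gas phase, in electronic energy, between the minima at the two ends of the path. The same two ends carry a reaction energy of -22.6 kcal/mol at B3LYP-D3(BJ)/def2-SVP in the gas phase, in electronic energy, between the minima at the two ends of the path. The two sides also show a reaction energy of -26.7 kcal/mol at ωB97M-V/def2-TZVP//B3LYP-D3(BJ)/def2-SVP in the gas phase, in electronic energy, between the separate, relaxed molecules of the two sides. The blind forecast of -15.0 kcal/mol for the reaction energy in electronic energy between the separate, relaxed molecules of the two sides at ωB97M-V/def2-TZVP//B3LYP-D3(BJ)/def2-SVP in the gas phase was 11.7 kcal/mol too high.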